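You ask: what exactly is the barrier of this step, when one saddle point can be quoted as several numbers?

Look first at the groups on the reacting atoms in the drawing: `CC(=O)[CH:8]=[N+:7]=[N-:1].Fc1cc(F)cc(C[C:5]#[CH:9])c1>>CC(=O)[C@@H:8]1[N:7]=[N:1][C:5](Cc2cc(F)cc(F)c2)=[CH:9]1`. C8 carries a hydrogen and an acetyl group, and N7 joins it to the terminal N1. C9 is the alkyne carbon with a hydrogen, and C5 is the alkyne carbon with a methylene group that links it to the difluorophenyl ring. Two bonds form, C8-C9 and N1-C5, and a ring of five atoms closes. C8-N7 drops to a single bond, and C9-C5 goes from triple to double as drawn. C8 keeps its hydrogen and its acetyl group in the product.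

The step drawn here, read from left to right, is a 1,3-dipolar cycloaddition of a diazo compound to an alkyne.

From these structures the forecaster reasoned that the acetyl group on C8 would make the dipole less nucleophilic. It reasoned that the benzylic group would do nothing to activate the alkyne. The forecaster expected the acetyl group to slow the step, with a barrier somewhat above that of an unsubstituted diazo compound. For the whole step the forecaster reasoned that a carbon-carbon pi bond and the cumulated pi system of the diazo group would be traded for two new sigma bonds. It expected that trade to release energy.

Now we need a number, and a number needs a convention. Here the level is ωB97M-V/def2-TZVP//B3LYP-D3(BJ)/def2-SVP in the gas phase, energies are told in electronic energy and a barrier is measured from the separated molecules, save where something else is named. The calculation gives a barrier of 17.4 kcal/mol above the separated molecules, in electronic energy at ωB97M-V/def2-TZVP//B3LYP-D3(BJ)/def2-SVP in the gas phase. Concerning the height of the saddle point, the blind forecast of 19.0 kcal/mol for the barrier in electronic energy above the separated molecules at ωB97M-V/def2-TZVP//B3LYP-D3(BJ)/def2-SVP in the gas phase proved 1.6 kcal/mol too high, which counts as a hit.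

Two partners offer a second starting point, the complex that they form. That zero yields a barrier of 23.1 kcal/mol above the complex of the two partners, in electronic energy at ωB97M-V/def2-TZVP//B3LYP-D3(BJ)/def2-SVP in the gas phase. The two zeros can also be compared with the method that supplied the geometries. Counted from the complex of the two partners the barrier in electronic energy at B3LYP-D3(BJ)/def2-SVP in the gas phase is 7.2 kcal/mol higher than counted from the separated molecules. Keep basis-set superposition in mind: with a double-zeta basis, partners that sit close use each other's basis functions, so the complex and the saddle point both come out a few kcal/mol too low relative to the separated molecules.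

Now hold the structures fixed and change only the method. With the saddle point and the minima on both sides kept as optimised at B3LYP-D3(BJ)/def2-SVP, the barrier in electronic energy above the separated molecules in the gas phase comes to 13.8 kcal/mol at B3LYP-D3(BJ)/def2-SVP, 20.1 kcal/mol at B3LYP/6-31G(d), 11.9 kcal/mol at B3LYP-D3(BJ)/6-31G(d), 17.3 kcal/mol at M06-2X/6-311+G(d,p) and 17.4 kcal/mol at ωB97M-V/def2-TZVP. Seen from the geometry's own method, going from B3LYP-D3(BJ)/def2-SVP to B3LYP/6-31G(d)//B3LYP-D3(BJ)/def2-SVP, in electronic energy in the gas phase, raises the barrier, counted from the separated molecules, by 6.3 kcal/mol. In the same way, going from B3LYP-D3(BJ)/def2-SVP to B3LYP-D3(BJ)/6-31G(d)//B3LYP-D3(BJ)/def2-SVP, in electronic energy in the gas phase, lowers the barrier, counted from the separated molecules, by 1.9 kcal/mol. The last comparison runs alike: going from B3LYP-D3(BJ)/def2-SVP to M06-2X/6-311+G(d,p)//B3LYP-D3(BJ)/def2-SVP, in electronic energy in the gas phase, raises the barrier, counted from the separated molecules, by 3.5 kcal/mol.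

Where does the step lead? The path ends with a -44.3 kcal/mol reaction energy between the minima at the two ends of the path, in electronic energy at ωB97M-V/def2-TZVP//B3LYP-D3(BJ)/def2-SVP in the gas phase. The geometry's own method has a -40.0 kcal/mol reaction energy between the minima at the two ends of the path, in electronic energy at B3LYP-D3(BJ)/def2-SVP in the gas phase. The two sides as separate molecules give a -49.8 kcal/mol reaction energy between the separate, relaxed molecules of the two sides, in electronic energy at ωB97M-V/def2-TZVP//B3LYP-D3(BJ)/def2-SVP in the gas phase. The blind forecast of -42.0 kcal/mol for the reaction energy in electronic energy between the separate, relaxed molecules of the two sides at ωB97M-V/def2-TZVP//B3LYP-D3(BJ)/def2-SVP in the gas phase proved 7.8 kcal/mol too high.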